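Which bonds have to be made and broken in `[H]/[N:3]=[CH:6]/[O:2][CH:1](C)O>>C[CH:1](O)[NH:3][CH:6]=[O:2]`, and what barrier does this step carry?

Sorted by what happens to the bonds, this step stands with steps that start from one molecule, from two public data sets, recomputed alike, in which likewise a carbon-nitrogen bond forms, a carbon-oxygen bond breaks, a carbon-oxygen single bond becomes a double bond and a carbon-nitrogen double bond becomes a single bond. The sorting looks at the changing bonds and at which of them share an atom, at nothing beyond in the molecule; the members hold up to 9 non-hydrogen atoms.

C1-N3 has to be made and C1-O2 has to be broken; in the same step C6-O2 rises to a double bond and C6-N3 drops to a single bond. The reactant is a single open-chain molecule, an imidate. Its chain starts at N3, which carries a hydrogen and is doubly bonded to C6. C6 carries a hydrogen of its own and a single bond to O2, and O2 links it to C1. C1 carries a methyl group, a hydroxyl group and a hydrogen, which makes it a carbon with two oxygens on it, O2 and the hydroxyl oxygen. N3 and C1 stand at the two ends of this chain of reacting atoms, with C6 and O2 between them, and no bond joins them in the reactant. At the saddle point the reacting atoms C1, O2, C6 and N3 form a ring of four atoms. The product is an open-chain formamide with the same atoms. New in it is the link from C1 to N3: N3 now bears C1, C6 and its hydrogen, C1 bears one oxygen and one nitrogen, and O2 is the carbonyl oxygen, bonded to C6 alone.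

Both barriers are electronic energies in the gas phase, counted from the minimum at the reactant end of the path, on geometries from B3LYP-D3(BJ)/def2-SVP. The barrier of this step: 41.8 kcal/mol at B3LYP-D3(BJ)/def2-SVP; 45.6 kcal/mol at ωB97M-V/def2-TZVP; the move, +3.8 kcal/mol. That move has a median of +1.5 kcal/mol in its class (50 steps computed alike) and runs from +0.1 kcal/mol to +4.7 kcal/mol in eight of ten: this step lies inside that span. Here the allowance outweighs the class's median move, +1.5 kcal/mol; for a next step of this class computed alike, add the class's median to its barrier at B3LYP-D3(BJ)/def2-SVP and allow 3.2 kcal/mol either way for the barrier at ωB97M-V/def2-TZVP: in the class itself that held for eight of ten or more of the steps. Taken as it is, this step's barrier at B3LYP-D3(BJ)/def2-SVP misses the one at ωB97M-V/def2-TZVP by 3.8 kcal/mol; with the median added the sum reads 43.3 kcal/mol and misses by 2.3 kcal/mol: within the allowance. This step is itself among the 50 steps counted.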